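Student: If a paper quotes one barrier for this rearrangement, how much does that number depend on the level at which it was obtained?

Tutor: Look at the ring of atoms in which the bonds change. In `C1CCC(/[CH:4]=[CH:7]\[O:2][CH2:5][CH:9]=[CH2:3])C1` the chain runs C4, C7, O2, C5, C9, C3, and at the saddle point these reacting atoms form a ring of six atoms in a chair shape. C4-C3 forms and O2-C5 breaks. Around them, C7-O2 rises to a double bond and C5-C9 rises to a double bond, while C4-C7 drops to a single bond and C9-C3 drops to a single bond. The result is the aldehyde `C1CCC([C@H:4]([CH2:3][CH:9]=[CH2:5])[CH:7]=[O:2])C1`, in which C4 carries the cyclopentyl ring, the new allyl group and the aldehyde carbon C7.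

Now your question needs an energy, and an energy needs a convention. Throughout, the level is B3LYP-D3(BJ)/def2-SVP in the gas phase and the energies are given in electronic energy, unless something else is named; a barrier is counted from the reactant at its lowest located minimum. The saddle point and the minima on both sides were optimised there; each of the other levels is a single point on those structures.

What does leaving the geometry's own level do to the barrier? Take the four other levels one after another. To begin with the same functional name, going from B3LYP-D3(BJ)/def2-SVP to B3LYP/def2-SVP//B3LYP-D3(BJ)/def2-SVP, in electronic energy in the gas phase, raises the barrier, counted from the reactant at its lowest located minimum, by 5.4 kcal/mol. With the small basis set kept, going from B3LYP-D3(BJ)/def2-SVP to PBE0-D3(BJ)/def2-SVP//B3LYP-D3(BJ)/def2-SVP, in electronic energy in the gas phase, raises the barrier, counted from the reactant at its lowest located minimum, by 3.0 kcal/mol. Then, going from B3LYP-D3(BJ)/def2-SVP to M06-2X/6-311+G(d,p)//B3LYP-D3(BJ)/def2-SVP, in electronic energy in the gas phase, raises the barrier, counted from the reactant at its lowest located minimum, by 4.8 kcal/mol. Finally, going from B3LYP-D3(BJ)/def2-SVP to ωB97X-D/6-311+G(d,p)//B3LYP-D3(BJ)/def2-SVP, in electronic energy in the gas phase, raises the barrier, counted from the reactant at its lowest located minimum, by 4.4 kcal/mol.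

How high, then, is the barrier itself in each case? The starting value is a barrier of 25.4 kcal/mol in electronic energy above the reactant at its lowest located minimum at B3LYP-D3(BJ)/def2-SVP in the gas phase. The single points yield a barrier of 30.8 kcal/mol in electronic energy above the reactant at its lowest located minimum at B3LYP/def2-SVP//B3LYP-D3(BJ)/def2-SVP in the gas phase. Next in the same order stands a barrier of 28.4 kcal/mol in electronic energy above the reactant at its lowest located minimum at PBE0-D3(BJ)/def2-SVP//B3LYP-D3(BJ)/def2-SVP in the gas phase. After that we have a barrier of 30.2 kcal/mol in electronic energy above the reactant at its lowest located minimum at M06-2X/6-311+G(d,p)//B3LYP-D3(BJ)/def2-SVP in the gas phase. The fourth single point brings a barrier of 29.7 kcal/mol in electronic energy above the reactant at its lowest located minimum at ωB97X-D/6-311+G(d,p)//B3LYP-D3(BJ)/def2-SVP in the gas phase.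

And what separates the two sides of the step? The geometry's own level has a reaction energy in electronic energy between the separate, relaxed molecules of the two sides at B3LYP-D3(BJ)/def2-SVP in the gas phase that comes to -17.8 kcal/mol. Beside it stands a reaction energy in electronic energy between the separate, relaxed molecules of the two sides at B3LYP/def2-SVP//B3LYP-D3(BJ)/def2-SVP in the gas phase that comes to -13.9 kcal/mol. Then there is a reaction energy in electronic energy between the separate, relaxed molecules of the two sides at PBE0-D3(BJ)/def2-SVP//B3LYP-D3(BJ)/def2-SVP in the gas phase that comes to -18.8 kcal/mol. The next entry is a reaction energy in electronic energy between the separate, relaxed molecules of the two sides at M06-2X/6-311+G(d,p)//B3LYP-D3(BJ)/def2-SVP in the gas phase that comes to -18.2 kcal/mol. The series closes with a reaction energy in electronic energy between the separate, relaxed molecules of the two sides at ωB97X-D/6-311+G(d,p)//B3LYP-D3(BJ)/def2-SVP in the gas phase that comes to -20.7 kcal/mol.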